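How high is the barrier of `N#Cc1ccc([N:2]=[N+:4]=[N-:3])cc1.C[C:7]#[CH:8]>>C[c:7]1[n:3][n:4][n:2](-c2ccc(C#N)cc2)[cH:8]1` at each level of theory applied to it?

Two bonds have to be made, N2-C8 and N3-C7, and as drawn none has to break. N2 is the azide nitrogen that carries the benzene ring, N3 is the terminal azide nitrogen, and N4 stands between them. C8 is the alkyne carbon that bears hydrogen, and C7 is the one that bears the methyl group. So N2 ends up bonded to the hydrogen-bearing carbon and N3 to the methyl-bearing carbon. The product is a five-membered ring with three nitrogen atoms and two carbon atoms. As drawn, from left to right, this step is a 1,3-dipolar cycloaddition of an azide to an alkyne.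

The saddle point and the minima on both sides were optimised at B3LYP-D3(BJ)/def2-SVP, and each further level is a single point on those structures. What does going from that level to each of the others do to the barrier? Which way does each shift go, and by how much?

Unless something else is named, an energy here is an electronic energy at B3LYP-D3(BJ)/def2-SVP in the gas phase and a barrier is counted from the separated molecules. Start with the level that shares the basis set of the optimisation: in electronic energy in the gas phase, the change from B3LYP-D3(BJ)/def2-SVP to PBE0-D3(BJ)/def2-SVP//B3LYP-D3(BJ)/def2-SVP moves the barrier, counted from the separated molecules, by 0.1 kcal/mol: the two values count as about the same. The next two levels share one functional and differ in basis set. With the first of them, in electronic energy in the gas phase, the change from B3LYP-D3(BJ)/def2-SVP to M06-2X/6-31G(d)//B3LYP-D3(BJ)/def2-SVP raises the barrier, counted from the separated molecules, by 4.3 kcal/mol. With the second, in electronic energy in the gas phase, the change from B3LYP-D3(BJ)/def2-SVP to M06-2X/6-311+G(d,p)//B3LYP-D3(BJ)/def2-SVP raises the barrier, counted from the separated molecules, by 6.3 kcal/mol. The remaining two levels each carry a functional of their own. For the one that keeps the basis set just named, in electronic energy in the gas phase, the change from B3LYP-D3(BJ)/def2-SVP to ωB97X-D/6-311+G(d,p)//B3LYP-D3(BJ)/def2-SVP raises the barrier, counted from the separated molecules, by 5.8 kcal/mol. For the last, in electronic energy in the gas phase, the change from B3LYP-D3(BJ)/def2-SVP to ωB97M-V/def2-TZVP//B3LYP-D3(BJ)/def2-SVP raises the barrier, counted from the separated molecules, by 6.1 kcal/mol.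

Now the barriers themselves, level by level in that order. The level of the optimisation gives the step a 14.5 kcal/mol barrier at B3LYP-D3(BJ)/def2-SVP in the gas phase, in electronic energy, above the separated molecules. Next, the saddle point has a 14.6 kcal/mol barrier at PBE0-D3(BJ)/def2-SVP//B3LYP-D3(BJ)/def2-SVP in the gas phase, in electronic energy, above the separated molecules. The pair with the shared functional begins with an 18.8 kcal/mol barrier at M06-2X/6-31G(d)//B3LYP-D3(BJ)/def2-SVP in the gas phase, in electronic energy, above the separated molecules. Its second member gives a 20.8 kcal/mol barrier at M06-2X/6-311+G(d,p)//B3LYP-D3(BJ)/def2-SVP in the gas phase, in electronic energy, above the separated molecules. The step then has a 20.3 kcal/mol barrier at ωB97X-D/6-311+G(d,p)//B3LYP-D3(BJ)/def2-SVP in the gas phase, in electronic energy, above the separated molecules. Last comes a 20.6 kcal/mol barrier at ωB97M-V/def2-TZVP//B3LYP-D3(BJ)/def2-SVP in the gas phase, in electronic energy, above the separated molecules.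

What separates the two reactants from the ring product at these levels? The order of levels stays as before. The level of the optimisation gives a -69.6 kcal/mol reaction energy at B3LYP-D3(BJ)/def2-SVP in the gas phase, in electronic energy, between the separate, relaxed molecules of the two sides. Next stands a -78.6 kcal/mol reaction energy at PBE0-D3(BJ)/def2-SVP//B3LYP-D3(BJ)/def2-SVP in the gas phase, in electronic energy, between the separate, relaxed molecules of the two sides. The pair with the shared functional begins with a -74.9 kcal/mol reaction energy at M06-2X/6-31G(d)//B3LYP-D3(BJ)/def2-SVP in the gas phase, in electronic energy, between the separate, relaxed molecules of the two sides. Its second member gives a -68.9 kcal/mol reaction energy at M06-2X/6-311+G(d,p)//B3LYP-D3(BJ)/def2-SVP in the gas phase, in electronic energy, between the separate, relaxed molecules of the two sides. The step then has a -70.9 kcal/mol reaction energy at ωB97X-D/6-311+G(d,p)//B3LYP-D3(BJ)/def2-SVP in the gas phase, in electronic energy, between the separate, relaxed molecules of the two sides. Last comes a -70.1 kcal/mol reaction energy at ωB97M-V/def2-TZVP//B3LYP-D3(BJ)/def2-SVP in the gas phase, in electronic energy, between the separate, relaxed molecules of the two sides.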